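`C[CH:8]=O.C/[CH:3]=[CH:4]\N`

Notes to self on a matched pair. Reading the drawings: in both members the alkene partner is `C/[CH:3]=[CH:4]\N`, with a methyl group on C3 and an amino group on C4. The other partner carries C8, which is double-bonded to oxygen and bears H8. The only thing varied is the remaining group on C8: a methyl group in `C[CH:8]=O`, an amino group in `N[CH:8]=O`. That puts the change directly on a reacting atom. Between reactants and product, C8-H8 breaks, H8-C3 forms and C8-C4 forms, while C4-C3 drops to a single bond. The reacting atoms H8, C8, C4 and C3 make a ring of four atoms at the transition state. The full methyl case is `C[CH:8]=O.C/[CH:3]=[CH:4]\N>>C[C:8](=O)[CH:4](N)[CH2:3]C`.

What would one say from the structures alone? The forecaster reasoned that H8 would go to C3 with proton-like character and that C8 would bond to C4 as an acyl-anion-like fragment. It reasoned that anything letting C8 carry negative charge, or weakening C8-H8 in the reactant, should help. The forecaster thought the amino nitrogen's lone pair would stabilise the reactant, would strengthen C8-H8 and would push electron density onto C8. The forecaster expected the methyl member to have the lower barrier, by a moderate margin.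

Convention for the energies: unless something else is named, an energy here is an electronic energy at B3LYP-D3/TZVP in the gas phase, and a barrier is counted from the separate reactants, each as the data set optimised it on its own. The energies are the RGD1 data set's own, at B3LYP-D3/TZVP; the set assigned each saddle point to its reaction with a trained classifier and reports no path followed from any of them at a DFT level; bond orders and charges are ours, at B3LYP-D3(BJ)/def2-SVP on the data set's geometries. On which member sits where: the blind forecast that the methyl member would have the lower barrier holds: the barrier in electronic energy at B3LYP-D3/TZVP in the gas phase (above the separate reactants, each as the data set optimised it on its own) for the amino member, 74.3 kcal/mol, is higher than that for the methyl member, 49.1 kcal/mol. As for the size of the gap, the blind forecast of 4.0 kcal/mol for the gap by which the methyl member would lie below the other, both barriers taken in electronic energy at B3LYP-D3/TZVP in the gas phase (above the separate reactants, each as the data set optimised it on its own), came out 21.2 kcal/mol too small. For the record of the pair itself, the barrier in electronic energy at B3LYP-D3/TZVP in the gas phase (above the separate reactants, each as the data set optimised it on its own) of the amino member lies 25.2 kcal/mol above that of the methyl member.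

Now the two saddle points, bond by bond. A definition is needed here: bond orders are Wiberg bond orders in the IAO basis, at B3LYP-D3(BJ)/def2-SVP on the data set's geometries. The varied group stands on C8. The bond to ask about next is C8-H8. On its change, the share of its change in bond order that C8-H8 has made at the transition state of the methyl member, 31%, and that at the transition state of the amino member, 33%, are about the same. For its length, C8-H8 at the transition state of the methyl member, 1.23 Å, and that bond at the transition state of the amino member, 1.23 Å, are about the same.

The other bond at C8 is the new carbon-carbon bond. The calculation finds that the share of its change in bond order that C8-C4 has made at the transition state of the methyl member, 71%, and the share of its change in bond order that C4-C8 has made at the transition state of the amino member, 72%, are about the same. In distance, C8-C4 at the transition state of the methyl member, 1.72 Å, and C4-C8 at the transition state of the amino member, 1.73 Å, are about the same.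

Then the hydrogen's new bond to C3: the share of its change in bond order that H8-C3 has made at the transition state of the methyl member, 26%, and the share of its change in bond order that C3-H8 has made at the transition state of the amino member, 27%, are about the same, and H8-C3 at the transition state of the methyl member, 1.63 Å, and C3-H8 at the transition state of the amino member, 1.61 Å, are about the same.

Within each member on its own: C8-C4 is further along than C8-H8 at the transition state of the methyl member, and C8-C4 is further along than H8-C3 at the transition state of the methyl member. For the amino case, at the transition state of the amino member, C4-C8 is further along than C8-H8, and at the transition state of the amino member, C3-H8 is less advanced than C4-C8. Regarding position, the transition state is central in both members.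

Finally the product side of the step: the reaction energy in electronic energy at B3LYP-D3/TZVP in the gas phase (between the molecules of the two sides, each as the data set optimised it on its own) for the methyl member, -22.6 kcal/mol, and that for the amino member, -23.5 kcal/mol, are about the same.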